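`CC[N:9]=[N+:2]=[N-:3].c1coc([C:1]#[CH:4])n1>>CC[n:9]1[n:2][n:3][c:1](-c2ncco2)[cH:4]1`

`CC[N:9]=[N+:2]=[N-:3].Fc1cc(F)cc([C:1]#[CH:4])c1>>CC[n:9]1[n:2][n:3][c:1](-c2cc(F)cc(F)c2)[cH:4]1`

The two reactions shown share their class: either one, taken from left to right as drawn, is a 1,3-dipolar cycloaddition of an azide to an alkyne.

Same in both the oxazol-2-yl member and the 3,5-difluorophenyl member: the azide `CC[N:9]=[N+:2]=[N-:3]` on the left-hand side, with an ethyl group on N9 and the chain N9, N2, N3. Next to it stands an alkyne with its triple bond between C1 and C4 and a hydrogen on C4. The right-hand side of each member is one molecule, built on a ring of five atoms: N9, N2, N3, C1, C4, in that order around the ring. Two bonds form, N9-C4 and N3-C1. As drawn, no link between two atoms is gone. N9-N2 and N2-N3 are the double bonds of the azide on the left, with a plus charge on N2 and a minus charge on N3; on the right they are ring bonds, and those formal charges are absent. C4-C1 is a triple bond on the left and a ring bond on the right.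

The one group that is changed stands on C1. In the oxazol-2-yl member it is a five-membered ring joined through the carbon between its oxygen and its nitrogen. In the 3,5-difluorophenyl member it is a six-membered carbon ring with a fluorine on each of the two positions meta to the link. On both sides of both members the group is bonded directly to C1, an atom whose bonds change: the alkyne carbon on the left, the ring carbon carrying the new bond N3-C1 on the right. C4, the end of the other new bond, is the neighbouring atom.

Lower means further towards the negative; at 1.0 kcal/mol or less apart, two reaction energies are too close to call; structures are not part of the comparison: reactants and products are the gas-phase ones in both media; only the medium changes; the reaction energies stay electronic and at B3LYP-D3(BJ)/def2-SVP; both reaction energies are defined alike: the difference between the separate, relaxed molecules of the two sides, with the left-hand side subtracted.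

In the gas phase the oxazol-2-yl member shows a reaction energy of -78.4 kcal/mol, the 3,5-difluorophenyl member one of -77.0 kcal/mol; the oxazol-2-yl member's reaction energy is the lower of the two, by 1.4 kcal/mol.

The oxazol-2-yl member's reaction energy in a conductor-like polarizable continuum model of acetonitrile amounts to -80.2 kcal/mol, the 3,5-difluorophenyl member's to -79.2 kcal/mol; the two differ by 1.0 kcal/mol: too close to call.

Subtracting the oxazol-2-yl member's reaction energy from the 3,5-difluorophenyl member's gives the energy of a formal exchange: the 3,5-difluorophenyl member's reaction forwards, the oxazol-2-yl member's backwards.

Putting the conductor-like model of acetonitrile in place of the gas phase shifts the oxazol-2-yl member's reaction energy by -1.8 kcal/mol and the 3,5-difluorophenyl member's by -2.2 kcal/mol; the difference between the two changes by 0.4 kcal/mol, from +1.4 kcal/mol to +1.0 kcal/mol.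

The count for this class covers 420 pairs built from 327 reactions: by size, reaction energies shift by 1.2 kcal/mol in the median and differences change by 0.4 kcal/mol; eight in ten differences change by no more than 1.0 kcal/mol; a lower member can be named in the gas phase in 264 pairs: in the conductor-like model of acetonitrile the same member is lower in 215, the other in 1, and the call is too close in 48; that count includes this pair.

For one more pair from the class, the difference in the gas phase serves as the estimate in the conductor-like model of acetonitrile, to within 1.0 kcal/mol eight times out of ten; the lower member stays the lower in 215 of 264 pairs that can be ranked; the 0.4 kcal/mol of a difference compares with 1.2 kcal/mol for a reaction energy on its own: at least double; agreement between the two settings is counted; the accuracy of the continuum model is a separate matter.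

For this pair the rule is off by 0.4 kcal/mol, a miss within the 1.0 kcal/mol that covers eight pairs in ten; the oxazol-2-yl member lies lower in the gas phase, while in the conductor-like model of acetonitrile no lower member can be named.

How often such an estimate holds was counted on some computed cases of the class; for further cases it may hold less often.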